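`C[N:2]=[N+:6]=[N-:1].N#Cc1cccc([C:9]#[CH:3])c1`

The bonds to make are N2-C9 and N1-C3, and no bond breaks outright, in `C[N:2]=[N+:6]=[N-:1].N#Cc1cccc([C:9]#[CH:3])c1>>C[n:2]1[n:6][n:1][cH:3][c:9]1-c1cccc(C#N)c1`. The step drawn here, read from left to right, is a 1,3-dipolar cycloaddition of an azide to an alkyne. The azide is methyl azide: N2 carries the methyl group, N6 is the middle nitrogen with the formal plus charge, and N1 is the end nitrogen with the formal minus charge. The alkyne partner is a benzene ring with two groups meta to each other, a cyano group and an ethynyl group. In that ethynyl group C9 is the carbon joined to the benzene ring and C3 is the end carbon, with one hydrogen on it. C9-C3 is a triple bond in the alkyne and a ring bond in the product. The new ring has five atoms, N2, N6, N1, C3 and C9: three nitrogens in a row and two carbons. In this product N2, with its methyl group, stands directly beside C9, which bears the benzene ring, and C3 stands beside N1. Each barrier stands above the separated molecules; barriers are told in electronic energy, at B3LYP-D3(BJ)/def2-SVP; a solvent model enters by single points alone, on the geometries optimised in the gas phase. From the gas phase to a conductor-like polarizable continuum model of acetonitrile this step's barrier goes from 13.1 kcal/mol to 15.2 kcal/mol; that makes a shift of +2.1 kcal/mol. In the class as counted, 486 steps, this change of medium moves the barrier by +2.0 kcal/mol in the median; +1.0 kcal/mol to +3.1 kcal/mol covers eight of ten steps; this step is one of the counted; it lies within that span. Should a further step of the class come up, its barrier in the gas phase plus 2.0 kcal/mol stands for the one in the conductor-like model of acetonitrile, the margin being 1.1 kcal/mol (so far does the span reach from its median); the margin is as wide as the shift scatters in the class and says nothing of a model's accuracy; with 1.1 kcal/mol of margin on 2.0 kcal/mol, eight cases of ten share the sign of the shift, while its size runs from +1.0 kcal/mol to +3.1 kcal/mol. For the step at hand, 13.1 kcal/mol plus 2.0 kcal/mol gives 15.1 kcal/mol; the calculation in the conductor-like model of acetonitrile gives 15.2 kcal/mol; the gap, 0.1 kcal/mol, lies inside the margin; without the 2.0 kcal/mol of the rule the gap is 2.1 kcal/mol.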